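`C[C:7]1=[CH:2]C[CH:4]=[CH:6]1.N#C[CH:8]=[CH2:3]`

Bonds to keep straight: C2-C3 forms and C4-C8 forms. Inside the diene, C2-C7 drops to a single bond and C6-C4 drops to a single bond, while C7-C6 rises to a double bond. In the alkene partner, C3-C8 drops to a single bond.

Who is who. The diene is `C[C:7]1=[CH:2]C[CH:4]=[CH:6]1`, a five-membered ring with one methylene carbon and a methyl group on C7. Its two ends are C2 and C4. C2 is the neighbour of the methyl-bearing C7; C4 is the neighbour of C6, which carries only hydrogen. The alkene is `N#C[CH:8]=[CH2:3]`: C3 is the methylene end, C8 carries the cyano group. So the methylene end goes to C2 and the cyano-bearing carbon goes to C4, and the product `C[C:7]1=[CH:6][C@@H:4]2C[C@H:2]1[CH2:3][C@@H:8]2C#N` is bicyclic, with the old ring methylene as the bridge between C2 and C4. At the saddle point the reacting atoms C2, C3, C8, C4, C6 and C7 form a ring of six atoms, and the approach is endo.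

The saddle point and the minima on both sides were optimised at B3LYP-D3(BJ)/def2-SVP; every other level below is a single point on those structures. Convention for my energies: unless something else is named, an energy here is an electronic energy at B3LYP-D3(BJ)/def2-SVP in the gas phase, and a barrier is counted from the separated molecules.

Questions for myself. How high is the climb at the geometry's own level? What does each of the other levels make of the same climb, and what of the reaction energy?

For the climb the calculation finds a barrier of 8.0 kcal/mol in electronic energy above the separated molecules at B3LYP-D3(BJ)/def2-SVP in the gas phase. Alongside it stands a reaction energy in electronic energy between the separate, relaxed molecules of the two sides at B3LYP-D3(BJ)/def2-SVP in the gas phase that comes to -30.1 kcal/mol.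

Now the other levels, one after another. To begin, going from B3LYP-D3(BJ)/def2-SVP to B3LYP/def2-SVP//B3LYP-D3(BJ)/def2-SVP, in electronic energy in the gas phase, raises the barrier, counted from the separated molecules, by 9.0 kcal/mol. What results is a barrier of 17.0 kcal/mol in electronic energy above the separated molecules at B3LYP/def2-SVP//B3LYP-D3(BJ)/def2-SVP in the gas phase. For the two sides I get a reaction energy in electronic energy between the separate, relaxed molecules of the two sides at B3LYP/def2-SVP//B3LYP-D3(BJ)/def2-SVP in the gas phase that comes to -22.1 kcal/mol.

Next come two levels that share a functional, one basis set after the other. To start the pair, going from B3LYP-D3(BJ)/def2-SVP to M06-2X/6-31G(d)//B3LYP-D3(BJ)/def2-SVP, in electronic energy in the gas phase, raises the barrier, counted from the separated molecules, by 1.8 kcal/mol. This level has a barrier of 9.8 kcal/mol in electronic energy above the separated molecules at M06-2X/6-31G(d)//B3LYP-D3(BJ)/def2-SVP in the gas phase, and with it a reaction energy in electronic energy between the separate, relaxed molecules of the two sides at M06-2X/6-31G(d)//B3LYP-D3(BJ)/def2-SVP in the gas phase that comes to -36.2 kcal/mol. Then, going from B3LYP-D3(BJ)/def2-SVP to M06-2X/def2-TZVP//B3LYP-D3(BJ)/def2-SVP, in electronic energy in the gas phase, raises the barrier, counted from the separated molecules, by 4.8 kcal/mol. The single points yield a barrier of 12.8 kcal/mol in electronic energy above the separated molecules at M06-2X/def2-TZVP//B3LYP-D3(BJ)/def2-SVP in the gas phase. The companion number is a reaction energy in electronic energy between the separate, relaxed molecules of the two sides at M06-2X/def2-TZVP//B3LYP-D3(BJ)/def2-SVP in the gas phase that comes to -30.2 kcal/mol.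

Remaining entry in my notes: going from B3LYP-D3(BJ)/def2-SVP to ωB97X-D/def2-TZVP//B3LYP-D3(BJ)/def2-SVP, in electronic energy in the gas phase, raises the barrier, counted from the separated molecules, by 6.4 kcal/mol. Computed here is a barrier of 14.5 kcal/mol in electronic energy above the separated molecules at ωB97X-D/def2-TZVP//B3LYP-D3(BJ)/def2-SVP in the gas phase. The step then closes with a reaction energy in electronic energy between the separate, relaxed molecules of the two sides at ωB97X-D/def2-TZVP//B3LYP-D3(BJ)/def2-SVP in the gas phase that comes to -31.4 kcal/mol.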